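Groups on the reacting atoms come first when I read `O=[C:2]=[C:9](Cl)Cl.COC(OC)[C:7]#[C:1]C(F)(F)F>>COC(OC)[C:7]1=[C:1](C(F)(F)F)[C:2](=O)[C:9]1(Cl)Cl`. As drawn, from left to right, this step is a [2+2] cycloaddition of a ketene with an alkyne to a cyclobutenone. In the ketene, C2 carries the oxygen through a double bond and has no other substituent beyond its double bond to C9. C9 bears two chlorine atoms. The alkyne has different groups at its two ends, and neither end carries a hydrogen. C7 is attached to a carbon with two methoxy groups and one hydrogen, a dimethyl acetal of an aldehyde. C1 is attached to a trifluoromethyl group. Two bonds form, each between a ketene carbon and an alkyne carbon: C9-C7 and C2-C1. That pairing places the carbon with the two chlorines beside the acetal-bearing carbon, and the carbonyl carbon beside the carbon with the trifluoromethyl group. C9-C2 drops to a single bond, and C1-C7, a triple bond in the alkyne, drops to a double bond. The product has a four-membered carbon ring in which C2 is a ketone carbon, and C9, with no hydrogen on it, has four single bonds: two to chlorine and two to ring carbons. Each barrier stands above the separated molecules; the barriers told here are electronic energies, all at B3LYP-D3(BJ)/def2-SVP; every structure stays as optimised in the gas phase; a solvent model changes the energy alone. For this step the calculation gives a barrier of 11.6 kcal/mol in the gas phase and of 11.0 kcal/mol in a conductor-like polarizable continuum model of toluene, a shift of -0.6 kcal/mol with the change of medium. Looking at all 102 counted steps of this class, the same change of medium shifts the barrier by -0.9 kcal/mol in the median, and by -1.5 kcal/mol to -0.2 kcal/mol in eight of ten; this step belongs to those counted and lies within that span. With a further step of the class in view, to get the barrier in the conductor-like model of toluene, take 0.9 kcal/mol off the one in the gas phase; the margin that goes with the estimate is 0.7 kcal/mol, the farthest that the span runs from its median; such a margin leaves the continuum model's own error aside; the margin of this class is larger than half of its median shift (0.7 kcal/mol against 0.9 kcal/mol): in eight of ten counted steps the barrier shifts the same way, by -1.5 kcal/mol at one end and -0.2 kcal/mol at the other, so the class gives the direction and not the size. This step's barrier by the rule is 11.6 kcal/mol less 0.9 kcal/mol, which is 10.7 kcal/mol; computed in the conductor-like model of toluene, the barrier is 11.0 kcal/mol; the two lie 0.3 kcal/mol apart, inside the margin; with nothing taken off the gap would be 0.6 kcal/mol.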